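`CC(O)[C:8](O[CH2:4][CH2:9][OH:3])=[O:1]`

Start with the ring of six reacting atoms at the saddle point: C8, O1, H3, O3, C9 and C4. Trace it on the labelled reactant, `CC(O)[C:8](O[CH2:4][CH2:9][OH:3])=[O:1]`. Where does the ring begin? At the carbonyl carbon C8 with its oxygen O1. The ester oxygen, which stays outside the ring, links C8 to the methylene C4; then come the methylene C9, the hydroxyl oxygen O3 and its hydrogen H3.

What has to happen? Two bonds form and two break. O3-H3 breaks and O1-H3 forms, so the hydrogen passes from the hydroxyl end to the carbonyl oxygen. C4-C9 breaks and C4-C8 forms. C8-O1 drops to a single bond, and C9-O3 rises to a double bond. You can read the products off at once: C9 and O3 leave as `C=O`, and what remains is `CC(O)[C:8]1([OH:1])[CH2:4]O1`, in which C8, C4 and the former ester oxygen make a three-membered ring as drawn.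

Now for the energies. First the convention: unless something else is named, an energy here is an electronic energy at B3LYP-D3(BJ)/def2-SVP in the gas phase, and a barrier is counted from the minimum at the reactant end of the path. The saddle point and the minima on both sides were optimised at B3LYP-D3(BJ)/def2-SVP, and each other level is a single point on those structures.

So here are your questions. What does the number in your notebook do when you go to another level? Which way does each shift go, and by how much?

Take the sister level without the added term first: set against B3LYP-D3(BJ)/def2-SVP, B3LYP/def2-SVP//B3LYP-D3(BJ)/def2-SVP raises the barrier, counted from the minimum at the reactant end of the path, by 1.8 kcal/mol, both in electronic energy in the gas phase. Then the other level: set against B3LYP-D3(BJ)/def2-SVP, M06-2X/def2-TZVP//B3LYP-D3(BJ)/def2-SVP lowers the barrier, counted from the minimum at the reactant end of the path, by 1.1 kcal/mol, both in electronic energy in the gas phase.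

And how high is the barrier itself at each? In the calculation, keeping the structures of the saddle point and of the minima on both sides as B3LYP-D3(BJ)/def2-SVP gave them, the barrier in electronic energy above the minimum at the reactant end of the path in the gas phase is 75.4 kcal/mol at B3LYP-D3(BJ)/def2-SVP, 77.1 kcal/mol at B3LYP/def2-SVP and 74.2 kcal/mol at M06-2X/def2-TZVP.

What about the energy between the two ends of the path? At the geometry's own level you find a reaction energy in electronic energy between the minima at the two ends of the path at B3LYP-D3(BJ)/def2-SVP in the gas phase that comes to 46.1 kcal/mol. The second level in our order yields a reaction energy in electronic energy between the minima at the two ends of the path at B3LYP/def2-SVP//B3LYP-D3(BJ)/def2-SVP in the gas phase that comes to 46.0 kcal/mol. For the third, write down a reaction energy in electronic energy between the minima at the two ends of the path at M06-2X/def2-TZVP//B3LYP-D3(BJ)/def2-SVP in the gas phase that comes to 43.6 kcal/mol.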